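`C[Si](C)(C)[C@H:6]1[CH:5]=[CH:4][O:8]1>>C[Si](C)(C)/[CH:6]=[CH:5]/[CH:4]=[O:8]`

`FC(F)(F)c1cccc([C@H:6]2[CH:5]=[CH:4][O:8]2)c1>>FC(F)(F)c1cccc(/[CH:6]=[CH:5]/[CH:4]=[O:8])c1`

The two reactions drawn here belong to one class: read from left to right, each is a four-electron ring opening of a 2H-oxete.

Same core in both: a four-membered ring of one oxygen and three carbons, with one carbon-carbon double bond inside the ring and a single substituent on the saturated ring carbon. Labels for both: O8 is bonded to C4 and C6, the ring double bond is C4-C5, and C6 also carries one hydrogen. The one bond drawn as breaking is O8-C6, and none is drawn as forming. In the same step O8-C4 rises to a double bond, C5-C6 rises to a double bond and C4-C5 drops to a single bond. The one thing changed is the group on C6. In the trimethylsilyl member that group is a silicon bearing three methyl groups, bonded straight to C6. In the 3-(trifluoromethyl)phenyl member it is a benzene ring bonded to C6 through one ring carbon, with a trifluoromethyl group meta to that carbon. Either way the changed group stands on an atom that loses a bond. Each product is an open-chain aldehyde: O8 is the carbonyl oxygen on C4, and the varied group keeps its place on C6, trans to the aldehyde carbon across C5-C6.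

A gap is called only where it is larger than 1.0 kcal/mol; the energies in both media rest on the geometries optimised in the gas phase; the numbers compared are electronic energies at B3LYP-D3(BJ)/def2-SVP; either member's barrier starts from the reactant at its lowest located minimum. The trimethylsilyl member's barrier stands at 25.4 kcal/mol and the 3-(trifluoromethyl)phenyl member's at 17.5 kcal/mol in the gas phase, a gap of 7.9 kcal/mol with the 3-(trifluoromethyl)phenyl member as the lower. For the trimethylsilyl member the barrier in a conductor-like polarizable continuum model of acetonitrile is 24.1 kcal/mol, for the 3-(trifluoromethyl)phenyl member it is 15.8 kcal/mol, a gap of 8.3 kcal/mol with the 3-(trifluoromethyl)phenyl member as the lower. With the change of medium the trimethylsilyl member's barrier moves by -1.3 kcal/mol and the 3-(trifluoromethyl)phenyl member's by -1.7 kcal/mol; the 3-(trifluoromethyl)phenyl member's barrier less the trimethylsilyl member's makes a gap of -7.9 kcal/mol before the change and of -8.3 kcal/mol after, a move of 0.4 kcal/mol. With 368 pairs of 264 reactions of this class counted, by size, the median move is 1.8 kcal/mol for a barrier and 0.4 kcal/mol for a gap, and eight gaps of ten move by 0.9 kcal/mol or less; 296 of the pairs have a gap that is called in the gas phase: in the conductor-like model of acetonitrile the order is kept in 287 of these, turned round in none and too close to call in 9; the count takes in this pair too. Turning to a further pair of the class, the gap in the conductor-like model of acetonitrile is estimated as the gap in the gas phase, plus or minus 0.9 kcal/mol in eight cases of ten; against a gap's 0.4 kcal/mol, a barrier's own median move is 1.8 kcal/mol: twice as much or more; these numbers are on the change of medium alone, not on how true the continuum model is. The gap of this pair moves by 0.4 kcal/mol, which lies within the 0.9 kcal/mol that covers eight cases of ten; the 3-(trifluoromethyl)phenyl member has the lower barrier in the gas phase and in the conductor-like model of acetonitrile alike: the order holds.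

How often such an estimate holds was counted on some computed cases of the class; for further cases it may hold less often.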